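`CC(C)/[CH:5]=[S+:8]/[O-:1].C1CC([CH:7]=[CH2:3])C1`

Both reactions start from the same sulfine, `CC(C)/[CH:5]=[S+:8]/[O-:1]`: C5 carries an isopropyl group and is double-bonded to S8, and S8 carries O1. The partner is an alkene whose C3 end is a bare methylene. The other end, C7, carries the group that varies: a cyclobutyl ring in `[CH2:3]=[CH:7]C1CCC1`, a methylcarbamoyl group in `[CH2:3]=[CH:7]C(=O)NC`. The bonds C5-C3 and O1-C7 form, and a ring of five atoms closes with C5, S8, O1, C7 and C3 in it. The varied group sits directly on an atom that gains a bond.

What should that change do to the barrier? The forecaster reasoned that the amide carbonyl would conjugate with the double bond and pull down its empty orbital. It reasoned that the filled orbital of the sulfine should then come close to that empty orbital. The cyclobutyl group was thought to offer no such orbital. The forecaster expected the methylcarbamoyl member to have the lower barrier, and it guessed a definite size for the gap. Barriers are counted from the separated molecules; unless something else is named they are given in electronic energy, in the gas phase, at ωB97M-V/def2-TZVP//B3LYP-D3(BJ)/def2-SVP. The blind forecast that the methylcarbamoyl member would have the lower barrier holds: the barrier in electronic energy above the separated molecules at ωB97M-V/def2-TZVP//B3LYP-D3(BJ)/def2-SVP in the gas phase for the cyclobutyl member, 18.2 kcal/mol, is higher than that for the methylcarbamoyl member, 14.9 kcal/mol. On the size of the difference, the blind forecast of 4.0 kcal/mol for the gap by which the methylcarbamoyl member would lie below the other, both barriers taken in electronic energy above the separated molecules at ωB97M-V/def2-TZVP//B3LYP-D3(BJ)/def2-SVP in the gas phase, came out 0.7 kcal/mol too large, which counts as a hit. Read from one member to the other, the barrier in electronic energy above the separated molecules at ωB97M-V/def2-TZVP//B3LYP-D3(BJ)/def2-SVP in the gas phase of the methylcarbamoyl member lies 3.3 kcal/mol below that of the cyclobutyl member.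

How far has each forming bond come at the transition state? The bond orders are of Wiberg's kind, in the IAO basis, at B3LYP-D3(BJ)/def2-SVP. Begin at the carbon that bears the varied group: the two members are about the same in the mean share of their change in bond order that the two forming bonds have made and the share of its change in bond order that O1-C7 has made, all at the transition state. The methylene end is where the two members part: the share of its change in bond order that C5-C3 has made at the transition state of the cyclobutyl member, 40%, is smaller than that at the transition state of the methylcarbamoyl member, 46%. Within the methylcarbamoyl member, C5-C3 is further along than O1-C7 at the transition state of the methylcarbamoyl member.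

How evenly do the bonds change? The synchronicity at the transition state of the methylcarbamoyl member, 0.76, is smaller than that at the transition state of the cyclobutyl member, 0.83.

Where on the path does each saddle point sit? The transition state is early in both members.

Where does the step end? The reaction energy in electronic energy between the separate, relaxed molecules of the two sides at ωB97M-V/def2-TZVP//B3LYP-D3(BJ)/def2-SVP in the gas phase for the methylcarbamoyl member, -39.3 kcal/mol, is lower than that for the cyclobutyl member, -37.9 kcal/mol.

A second pair of barriers closes the comparison: the barrier in electronic energy above the separated molecules at B3LYP-D3(BJ)/def2-SVP in the gas phase for the cyclobutyl member, 7.3 kcal/mol, is higher than that for the methylcarbamoyl member, 3.1 kcal/mol.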